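What can be read off the drawing before any number is asked for? The reactant is `[H]/N=N/C(C)(C)CCO`, with labels `[H]/[N:7]=[N:3]/C(C)(C)C[CH2:8][OH:9]`. N3 and N7 are joined by a double bond. N3 carries a quaternary carbon with two methyl groups, and N7 carries one hydrogen. From that quaternary carbon a methylene leads to C8, which bears H8 and the hydroxyl oxygen O9, and O9 bears H9. The product is `CC(C)(CC=O)NN`.

Which bonds have to change? C8-H8 breaks and N3-H8 forms. O9-H9 breaks and N7-H9 forms. C8-O9 rises to a double bond, and N3-N7 drops to a single bond. The reacting atoms form a ring of six atoms at the transition state.

What would one say from the structures alone? The forecaster reasoned that H9 is a protic hydrogen moving to the unsubstituted nitrogen, and that H8 leaves carbon in a hydride-like way. It reasoned that motion away from oxygen should be easy, so the loss of O9-H9 was expected to come before the making of N7-H9. The forecaster thought charged intermediates of a path in separate steps would not be viable without a medium, so it expected a single stage. The forecaster argued that both hydrogens must be partly moved at once, which should cost energy, and it expected the favourable reaction energy to take something off again. It expected the transition state to sit in the middle of the change.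

Two conventions have to be known before anything is checked. On energies, unless something else is named, an energy here is an electronic energy at B3LYP-D3(BJ)/def2-SVP in the gas phase, and a barrier is counted from the minimum at the reactant end of the path. On the bonds, bond orders are Wiberg bond orders in the IAO basis.

Where do the two hydrogens stand in the middle of the stretch? The calculation gives an answer for all four bonds to hydrogen: at 50% of the stretch of the path in which the bonds change the electronic energy at B3LYP-D3(BJ)/def2-SVP in the gas phase is 37.5 kcal/mol above the minimum at the reactant end of the path, with N3-H8 at 1.47 Å (bond order 0.32), N7-H9 at 1.20 Å (0.55), C8-H8 at 1.26 Å (0.58), O9-H9 at 1.30 Å (0.35).

Where does the top of the path lie relative to that point? According to the calculation, the transition state comes at 52% of the stretch of the path in which the bonds change. On the position: the blind forecast that the transition state would be central holds: judged by how far the bond changes have come, the transition state is central.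

How do the four bonds compare at the top? The oxygen-to-nitrogen pair is the thing to look at: O9-H9 and N7-H9 are about equally far along at the transition state. For the other hydrogen, at the transition state, C8-H8 and N3-H8 are about equally far along. Across the two transfers, at the transition state, O9-H9 is further along than C8-H8.

Does that give a sequence along the path? On the sequence: the blind forecast that O9-H9 would change before N7-H9 along the path stays open: the calculation does not settle it. On the shape of the path: the forecast that the path would run in one stage holds: along the path the bonds change in one stage.

How high is the top? The calculation finds a 37.7 kcal/mol barrier in electronic energy above the minimum at the reactant end of the path at B3LYP-D3(BJ)/def2-SVP in the gas phase. With the second functional on the same geometry it finds a 45.1 kcal/mol barrier in electronic energy above the minimum at the reactant end of the path at ωB97M-V/def2-TZVP//B3LYP-D3(BJ)/def2-SVP in the gas phase. On the height: the blind forecast of 30.0 kcal/mol for the barrier in electronic energy above the minimum at the reactant end of the path at B3LYP-D3(BJ)/def2-SVP in the gas phase came out 7.7 kcal/mol too low.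

What remains to be looked at is the product end, where both hydrogens belong to nitrogen and C8 and O9 have let go: at 99% of the stretch of the path in which the bonds change the electronic energy at B3LYP-D3(BJ)/def2-SVP in the gas phase is 10.5 kcal/mol above the minimum at the reactant end of the path, with N3-H8 at 1.04 Å (bond order 0.88), N7-H9 at 1.03 Å (0.84), C8-H8 at 2.00 Å (0.03), O9-H9 at 1.70 Å (0.08).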